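Start with the groups that sit on and next to the reacting atoms in `C/[N:4]=[CH:1]/[O:3][C:5](=O)c1ccc(F)cc1>>C[N:4]([CH:1]=[O:3])[C:5](=O)c1ccc(F)cc1`. As drawn, from left to right, this step is a Mumm rearrangement.

Notes to self, reading the left side, `C/[N:4]=[CH:1]/[O:3][C:5](=O)c1ccc(F)cc1`: it is one neutral molecule, and the reacting atoms make up a chain, N4, C1, O3, C5. N4 carries a methyl group and is double-bonded to C1. C1 carries a single hydrogen and is single-bonded to O3. O3 links C1 to C5, and C5 is an acyl carbon: it has its own carbonyl oxygen, which has no label and plays no part in the bond list, and it is attached to a benzene ring with a fluorine para to that attachment. As drawn, the acyl group therefore sits on oxygen, and the nitrogen at the far end of the chain has no acyl group yet.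

Now the bonds. N4-C5 forms. O3-C5 breaks. C1-O3 rises to a double bond. C1-N4 drops to a single bond. So C5 changes partner from O3 to N4, taking its carbonyl oxygen and its ring along, while C1 stays bonded to both N4 and O3. The methyl group and the hydrogen on C1 stay where they are, and neither side has a formal charge. One molecule goes in and one isomer comes out.

In the product, `C[N:4]([CH:1]=[O:3])[C:5](=O)c1ccc(F)cc1`, N4 bears three carbon groups: the methyl group, the fluorinated benzoyl group through C5, and a new formyl group, with C1 as its carbon and O3 as its oxygen.

Counted from the reactant at its lowest located minimum: electronic energies, gas phase, geometries from B3LYP-D3(BJ)/def2-SVP throughout. At B3LYP/def2-SVP this step's barrier is 24.8 kcal/mol, at B3LYP-D3(BJ)/def2-SVP 22.9 kcal/mol: a move by -1.9 kcal/mol. Its class, 110 steps computed alike, has a median of -1.0 kcal/mol for that change, with eight of ten from -2.0 kcal/mol to +0.3 kcal/mol: this step lies inside that span. The barrier at B3LYP/def2-SVP with the class's median added came within 1.3 kcal/mol of the barrier at B3LYP-D3(BJ)/def2-SVP in eight of ten or more of these steps: allow for as much on a next step of the class. For this step too the sum came within the allowance: 23.8 kcal/mol, 0.9 kcal/mol from its barrier at B3LYP-D3(BJ)/def2-SVP; without the median added the miss is 1.9 kcal/mol; this step is itself among the 110 steps counted.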